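Which bonds have to be made and broken in `C[N+:7]([C-:4](F)[CH:1]=[CH2:5])=[CH2:3]>>C[N:7]1[C:4](F)=[CH:1][CH2:5][CH2:3]1`?

As drawn, from left to right, this step is a 1,5-electrocyclisation of a C-vinyl azomethine ylide.

Let us take it slowly. C3-C5 is the one new bond, and it joins the two methylene ends of the reactant. No pair of bonded atoms comes apart: N7-C3 drops to a single bond and C1-C5 drops to a single bond, while C4-C1 rises to a double bond.

Now the two molecules. The reactant is an open chain with a formal positive charge on N7 and a formal negative charge on C4. The product is a neutral five-membered ring made of N7, C4, C1, C5 and C3. As for the atoms themselves, N7 carries a methyl group, C4 carries a fluorine atom, C1 carries one hydrogen, and C3 and C5 carry two hydrogens each.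

Reaction energies are differences between the reactant and the product, each at its lowest located minimum; the geometries come from B3LYP-D3(BJ)/def2-SVP and stay the same at both levels; the energies are electronic, in the gas phase.

This step's reaction energy reads -39.8 kcal/mol at B3LYP-D3(BJ)/def2-SVP and -48.2 kcal/mol at ωB97M-V/def2-TZVP; the shift is -8.4 kcal/mol.

Among the 124 steps counted for this class, the median shift is -6.4 kcal/mol, with eight of ten between -8.1 kcal/mol and -3.9 kcal/mol; this step, one of those counted, lies under that span.

On a further step of the class, its reaction energy at B3LYP-D3(BJ)/def2-SVP less 6.4 kcal/mol stands for the one at ωB97M-V/def2-TZVP, allowing 2.5 kcal/mol, that span's farthest reach from its median; what the margin covers is the shift's spread among the counted steps, not the error of either level.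

Worked on this step, -39.8 kcal/mol less 6.4 kcal/mol makes -46.2 kcal/mol, against -48.2 kcal/mol at ωB97M-V/def2-TZVP; the difference, 2.0 kcal/mol, is inside the margin; a step beyond the span's end nearer the median can still lie inside the margin, which is the span's longer side.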